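`[Rh+2:2]<-1<-2<-3<-4(<-[cH]5[cH]4[cH]3[cH-]2[cH]15)([O:4]C(C(C)(C)C)=[O:5])<-[n:6]1c(C#N)cnc(c1-c1ccc(c[cH:3]1)OC)-c1ccc(cc1)OC>>[Rh+2:2]<-1<-2<-3<-45(<-[cH]6[cH]4[cH-]1[cH]3[cH]62)(<-[n:6]1c(-c2[c:3]5cc(cc2)OC)c(ncc1C#N)-c1ccc(cc1)OC)<-[O:4]=C([OH:5])C(C)(C)C` Begin at the methoxy group on the aryl ring that carries C3-H3. That ring hangs on a pyrazine carbon beside N6, a second methoxyphenyl ring sits on the neighbouring pyrazine carbon, a cyano group sits on the carbon at the other side of N6, and N6 leads straight to Rh2. The source of the energies and geometries is a neural network potential, OrbMol v2. An arrow in the drawing marks a ligand atom that lends electrons to the metal, and arrows from neighbouring carbons stand for one side-on hold. At the start Rh2 carries cyclopentadienyl and pivalate. The pivalate holds the metal through O4, with O5 free at the end of its arm. The system is a cation with one charge, taken without a counterion. At the start C3 is within reach of Rh2, a contact that is not drawn. What happens here is a carbon-hydrogen cleavage at rhodium in which a bound carboxylate takes the hydrogen. In the drawing Rh2-C3 and H3-O5 form while C3-H3 breaks. Opening the carboxylate chelate comes before this step and is not in the barrier. The other steps of the cycle were not calculated.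

The forecaster worked from the drawing, the kind of step and a note on the starting form, with no number in hand. It read the start as well advanced along the path, with N6 holding the metal, the pivalate on through O4 and C3 already touching Rh2, so that only the transfer of H3 from C3 to the free O5 remained. It judged pivalate a fairly strong internal base, took the cationic rhodium with its electron-poor cyano-bearing pyrazine as electrophilic enough to acidify the touching bond, and set the methoxy group aside as meta to C3, and from these it drew a low barrier. It pictured the end as a metallacycle with neutral pivalic acid on O4, and it weighed a strong metal-aryl bond and chelation against the loss of the anionic oxygen donor and the charge separation, which left a mildly downhill step in the gas phase. For the saddle point it reasoned that a carbon already near the metal would sit late in metal-carbon bonding, with Rh2-C3 near its final length and the proton roughly shared.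

OrbMol v2 was fitted to ωB97M-V/def2-TZVPD; a small network trained at this level on like steps corrected the electronic energies. Zero-point energy is not part of the electronic energies, while a hydrogen moves in this step. The zero is the first minimum, with gas-phase electronic energy. The calculation yields a saddle point 5.5 kcal/mol above the start. A single initial conformer stands behind the barrier. For the barrier the guess stood at 8.0 kcal/mol, 2.5 kcal/mol too high. The end lies 12.7 kcal/mol below the start. It also gives 18.2 kcal/mol for the reverse step. For end minus start the guess was -3.0 kcal/mol, 9.7 kcal/mol too high.

Now the geometry, atom by atom. Rh2-C3 is 2.53 Å before the step, 2.20 Å in the transition state and 2.03 Å after the step. For Rh2-C3 at the saddle point the forecast was 2.17 Å, 0.03 Å too short. The hydrogen's path comes next. C3-H3 is 1.09 Å before the step and 1.29 Å in the transition structure. On C3-H3 at the transition state the forecaster offered 1.36 Å, which is 0.07 Å too long. At the saddle point H3-O5 is 1.38 Å, after the step 0.98 Å. At the saddle point the angle C3-H3-O5 comes to 162°. That leaves the pivalate's hold on the metal. Rh2-O4 is 2.02 Å before the step, 2.06 Å in the transition structure and 2.14 Å after the step. At the transition state the angle O4-Rh2-C3 comes to 101°.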